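How high is the barrier for the step below, taken on a cobalt complex that carries a sugar-derived alkene? The step runs as follows: `[CoH:4]<-1(<-[CH:1](=[CH2:3]1)CSC1O[C@H]2[C@@H](N=1)O[C@H](CO)[C@H]([C@@H]2O)O)(<-[P:2](c1ccccc1)(c1ccccc1)c1ccccc1)(<-[C-:5]#[O+])<-[C-]#[O+]>>[Co:4](<-[P:2](c1ccccc1)(c1ccccc1)c1ccccc1)([CH2:3][CH2:1]CSC1=N[C@H]2O[C@H](CO)[C@H]([C@H](O)[C@H]2O1)O)(<-[C-:5]#[O+])<-[C-]#[O+]`. Behind structures and energies stands the neural network potential OrbMol v2; OrbMol v2 aims to copy ωB97M-V/def2-TZVPD, and a small network taught at this level on similar steps corrected geometries and energies alike. Arrows mark ligand atoms that lend electrons to the metal, and arrows from neighbouring carbons stand together for one side-on hold. The drawing shows an insertion of an alkene into a cobalt-hydrogen bond that gives the linear alkyl.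

The drawing can be read outward from the metal. In the starting form, H4 sits on Co4, and C1 and C3 together hold the metal side-on. The ligands on Co4 at the start include triphenylphosphine and two carbon monoxide ligands. C1 also carries a thioether tail, and the sulfur of that tail stands on the ring carbon between the nitrogen and oxygen of an oxazoline. This five-membered ring shares a carbon-carbon edge with a six-membered sugar ring, which bears hydroxyl groups and a hydroxymethyl group. In the final drawing, C3 is bonded to Co4, C1-C3 is a single bond, and the tail is unchanged.

Which atoms take part? C1-H4 forms, and Co4-H4 and Co4-C1 pass into an agostic contact. Does H4 part from the metal entirely at the end? It is not drawn, but at the end H4 and C1 are still held by Co4, an agostic contact. Which group stands across the metal from the hydrogen? At the start P2 stands opposite H4 on Co4, and at the end it still stands opposite H4. How does the alkene lie before the climb? At the start the alkene lies across the line from Co4 to H4, so its turn is part of the climb. Which spin state applies? All three points were calculated as singlets. Were other arrangements or other sites tried? Forms with the ligands rearranged were not computed; no other reactive group of the molecule was tried.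

The shape can now be followed, beginning with the travelling hydrogen. C1-H4 is 1.63 Å at the top of the barrier and 1.21 Å in the final form, and the angle Co4-H4-C1 measures 85° at the top of the barrier. At the top of the barrier Co4-H4 is 1.49 Å; it is 1.46 Å in the starting form and 1.63 Å in the final form. In the starting form Co4-C1 is 2.09 Å, at the top of the barrier 2.11 Å, in the final form 2.14 Å. The alkyl takes shape at the carbon chain. Co4-C3 runs from 2.06 Å at the top of the barrier to 1.97 Å in the final form, while at the top of the barrier C1-C3 comes to 1.41 Å; it is 1.39 Å in the starting form and 1.48 Å in the final form. The remaining ligands complete the picture. Co4-P2 is 2.23 Å in the starting form, 2.19 Å at the top of the barrier and 2.15 Å in the final form, and Co4-C5 is 1.77 Å in the starting form, 1.80 Å at the top of the barrier and 1.82 Å in the final form.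

The energies answer the opening question. The measure is gas-phase electronic energy, from the starting form. The answer is a 3.8 kcal/mol barrier. The barrier belongs to one starting conformer. The end minus the start is -0.3 kcal/mol, too little to call one the lower. Zero-point energy is left out of the electronic energies, while a hydrogen moves in this step. The drawing fixed which carbon ends on cobalt, and the calculation did not choose it.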